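`c1coc(C2CC[C:9](=[O+:3][O-:2])[CH2:4]C2)c1`

The bonds at issue are H4-O2 and H4-C4 in `c1coc(C2CC[C:9](=[O+:3][O-:2])[CH2:4]C2)c1>>c1coc([C@H]2CC[C:9]([O:3][OH:2])=[CH:4]C2)c1`: H4-O2 forms and H4-C4 breaks. The step drawn here, read from left to right, is a 1,4-shift of a hydrogen from the syn alkyl group of a carbonyl oxide to its end oxygen.

The reactant is built on a six-membered carbon ring. C9 is a member of that ring and carries the carbonyl oxide unit: O3 is bonded to C9 and bears the formal positive charge, while O2 is the terminal oxygen and bears the formal negative charge. C4 is the ring methylene carbon next to C9, and it supplies H4. The furyl group is attached to the ring carbon opposite C9, so it stands on none of the reacting atoms. In the drawn product, the former H4 is bonded to O2, C9-O3 drops to a single bond and C4-C9 rises to a double bond.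

This drawing leaves several questions open. How long are the two bonds to H4 at the saddle point? How far has each one come there? Where does that point lie between reactant and product? How high is the climb, and where does the step end?

The path begins with H4-C4 measuring 1.10 Å at the reactant end of the path and finishes with H4-O2 measuring 0.97 Å at the product end of the path. The optimised saddle point, with a single imaginary frequency of 1559i cm-1, has 1.37 Å for H4-O2 and 1.35 Å for H4-C4 at the transition state. Charges are IAO charges and bond orders are Wiberg bond orders in the IAO basis, at B3LYP-D3(BJ)/def2-SVP. At this structure the calculation has a bond order of 0.50 for H4-C4 at the transition state and a bond order of 0.37 for H4-O2. H4-C4 has covered 45% of the way to its product bond order, and H4-O2 has covered 41% of the way to its product bond order. H4-C4 and H4-O2 are about equally far along at the transition state. In the heavy-atom framework, the same structure carries a bond order of 1.31 for C4-C9 at the transition state and a bond order of 1.32 for C9-O3. The saddle point is central, and the path runs in one stage.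

Does H4 travel with charge of its own, and what do the atoms on either side of it carry? The calculated values for H4 are a charge of 0.18 e on H4 at the reactant end of the path and a charge of 0.24 e on H4 at the transition state. The donor carbon C4 has a charge of -0.28 e on C4 at the reactant end of the path and a charge of -0.35 e on C4 at the transition state. The receiving oxygen O2 has a charge of -0.47 e on O2 at the reactant end of the path and a charge of -0.40 e on O2 at the transition state.

That leaves the energies. What follows is free energy (harmonic, 1 M) at PBE0-D3(BJ)/def2-TZVP on geometries from B3LYP-D3(BJ)/def2-SVP in the gas phase, with each barrier counted from the reactant at its lowest located minimum, wherever nothing else is named. For the climb to the saddle point, the calculation finds a barrier that comes to 12.7 kcal/mol in free energy (harmonic, 1 M) above the reactant at its lowest located minimum at PBE0-D3(BJ)/def2-TZVP//B3LYP-D3(BJ)/def2-SVP in the gas phase. The step closes with a -19.4 kcal/mol reaction energy in free energy (harmonic, 1 M) between the reactant and the product, each at its lowest located minimum at PBE0-D3(BJ)/def2-TZVP//B3LYP-D3(BJ)/def2-SVP in the gas phase.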